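In `C=CC(=O)[C@H]1C[C@H:7]2[CH:8]=[CH:3][C@@H:9]1[N:1]=[N:5]2>>C=CC(=O)[C@H]1C[CH:7]=[CH:8][CH:3]=[CH:9]1.[N:5]#[N:1]`, two bonds have to break, C7-N5 and N1-C9, and no pair of atoms that was unbonded becomes bonded. C7 and C9 are the bridgeheads of the bicycle. Each carries one nitrogen of the N1-N5 bridge, and the two carbons are linked on one side through C8 and C3, on the other through a methylene carbon and the ring carbon that bears the acryloyl group. Between the two drawings, C7-C8 rises to a double bond, C9-C3 rises to a double bond, C3-C8 drops to a single bond, and N5-N1 rises to a triple bond. N1 and N5 leave as dinitrogen, and a six-membered ring remains, with C7, C8, C3 and C9 as its diene. The acryloyl group is drawn alike on both sides. As drawn, from left to right, this step is a retro-Diels-Alder loss of dinitrogen from the bridged adduct of an azine and an alkene or allene.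

The saddle point of this step and the minima on both sides were optimised at B3LYP-D3(BJ)/def2-SVP in gas phase, and every other level named here is a single point on those geometries. How high is the barrier to the loss of dinitrogen? How far apart do the values stand from one level to the next?

Unless something else is named, barriers are counted from the reactant at its lowest located minimum and given in electronic energy, in the gas phase, at B3LYP-D3(BJ)/def2-SVP. On that footing the reactant faces a barrier of 6.4 kcal/mol at B3LYP-D3(BJ)/def2-SVP in the gas phase, in electronic energy, above the reactant at its lowest located minimum. A second functional on the same basis set yields a barrier of 9.9 kcal/mol at PBE0-D3(BJ)/def2-SVP//B3LYP-D3(BJ)/def2-SVP in the gas phase, in electronic energy, above the reactant at its lowest located minimum. The next level keeps that functional and takes a second basis set, with a barrier of 9.2 kcal/mol at PBE0-D3(BJ)/def2-TZVP//B3LYP-D3(BJ)/def2-SVP in the gas phase, in electronic energy, above the reactant at its lowest located minimum. A third functional, back on the first basis set, yields a barrier of 11.3 kcal/mol at ωB97X-D/def2-SVP//B3LYP-D3(BJ)/def2-SVP in the gas phase, in electronic energy, above the reactant at its lowest located minimum.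

The energy of the two sides of the step comes next. The geometry's own level returns a -34.0 kcal/mol reaction energy at B3LYP-D3(BJ)/def2-SVP in the gas phase, in electronic energy, between the separate, relaxed molecules of the two sides. The next level in the same order returns a -25.8 kcal/mol reaction energy at PBE0-D3(BJ)/def2-SVP//B3LYP-D3(BJ)/def2-SVP in the gas phase, in electronic energy, between the separate, relaxed molecules of the two sides. The one after it returns a -29.6 kcal/mol reaction energy at PBE0-D3(BJ)/def2-TZVP//B3LYP-D3(BJ)/def2-SVP in the gas phase, in electronic energy, between the separate, relaxed molecules of the two sides. The last of the four returns a -32.1 kcal/mol reaction energy at ωB97X-D/def2-SVP//B3LYP-D3(BJ)/def2-SVP in the gas phase, in electronic energy, between the separate, relaxed molecules of the two sides.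

What separates each barrier from the value at the geometry's own level? In the same order of levels, with B3LYP-D3(BJ)/def2-SVP as the reference, PBE0-D3(BJ)/def2-SVP//B3LYP-D3(BJ)/def2-SVP gives a barrier, counted from the reactant at its lowest located minimum, that is 3.5 kcal/mol higher, in electronic energy in the gas phase. Next, with B3LYP-D3(BJ)/def2-SVP as the reference, PBE0-D3(BJ)/def2-TZVP//B3LYP-D3(BJ)/def2-SVP gives a barrier, counted from the reactant at its lowest located minimum, that is 2.8 kcal/mol higher, in electronic energy in the gas phase. Finally, with B3LYP-D3(BJ)/def2-SVP as the reference, ωB97X-D/def2-SVP//B3LYP-D3(BJ)/def2-SVP gives a barrier, counted from the reactant at its lowest located minimum, that is 4.9 kcal/mol higher, in electronic energy in the gas phase. Outside that comparison, ωB97M-V/def2-TZVP, which benchmarks usually find more accurate, gives this step a reaction energy of -37.1 kcal/mol on the same geometries.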